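Here is the step, `[Au+:3]<-1(<-[CH:8]#[C:7]1C[NH:1][C:6](CC/C=C\C[C@@H]1[C@@H](NS(=O)(c2ccccc2)=[O:4])CC[C@H]1F)=[O:5])<-[P:2](C(C)(C)C)(C(C)(C)C)C>>[Au:3](<-[P:2](C)(C(C)(C)C)C(C)(C)C)/[CH:8]=[C:7]1\C[NH+:1]=[C:6]([O:5]1)CC/C=C\C[C@H]1[C@@H](CC[C@@H]1NS(c1ccccc1)(=[O:4])=O)F`.

Start at the phenyl ring on the sulfonyl group, whose oxygens include O4. The sulfur also carries a nitrogen with its hydrogen, and that nitrogen sits on a cyclopentane ring. The next ring carbon holds the side chain, and the carbon after it holds fluorine. The chain runs through a carbon-carbon double bond and on to the amide carbon C6, which bears O5. The amide nitrogen carries H1 and a methylene group, and that methylene leads to C7. A triple bond joins C7 to the terminal C8, and both alkyne carbons hold Au3 side-on. In the starting complex Au3 carries di-tert-butylmethylphosphine. What happens here is the attack of an amide oxygen on an alkyne bound to gold. By the drawing, C7-O5 forms, and Au3-C7 breaks. The neural network potential OrbMol v2 supplied the energies and coordinates. The complex carries one positive charge overall, and no counterion was included.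

The forecaster was given the drawing, the kind of step, the method and a note on the starting form, and no number. The forecaster reasoned that the phosphine, a strong and bulky donor, took a little electrophilic edge off the cation yet left gold gripping the alkyne, with a linear arrangement kept throughout. It placed the metal nearer the terminal C8 from the outset, which left C7 the looser contact and the more positive carbon, primed for attack. O5 looked like a good nucleophile and the ring closure with anti addition looked geometrically easy, but the short tether had to bend the alkyne and give up some amide planarity, and it judged the barrier modest, mostly the cost of slipping gold toward C8 and bending the alkyne. It pictured a fairly early saddle, with the new bond from O5 to C7 still long while gold had already moved well onto C8. For the product it counted a strong gold-vinyl sigma bond and a new carbon-oxygen bond in place of a pi contact, with the charge spread over the oxazolinium unit, and it settled on clear exothermicity. It added that the acidic H1 could reach sulfonyl O4 if the chain folded, a gain in the gas phase, and that any such contact in the start would offset this a little.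

OrbMol v2 approximates ωB97M-V/def2-TZVPD, and a small network trained at this level on similar steps corrected its electronic energies. The electronic energies hold no zero-point energy. Energies are gas-phase electronic energy, measured from the starting form. From there the path makes a climb of 6.5 kcal/mol to the saddle point. The path was traced from one initial conformer. The guess for the barrier, 10.0 kcal/mol, turned out 3.5 kcal/mol too high. The second minimum sits 8.8 kcal/mol below the first, which leaves an activation barrier of 15.3 kcal/mol for the way back. For end minus start the forecast stood at -15.0 kcal/mol, 6.2 kcal/mol too low.

Now the geometry. C7-O5 passes from 2.04 Å at the saddle to 1.47 Å in the product form. For C7-O5 at the saddle point the guess was 2.05 Å, 0.01 Å too long. Au3-C7 passes from 2.36 Å in the reactant form to 2.72 Å at the saddle point and to 3.01 Å in the product form. For Au3-C7 in the transition structure the forecast came to 2.65 Å, 0.07 Å too short. Au3-C8 passes from 2.22 Å through 2.12 Å in the transition structure to 2.06 Å, and in the reactant form the angle Au3-C8-C7 is 81°, at the saddle point 105°, in the product form 125°. C8-C7 goes from 1.22 Å in the reactant form to 1.25 Å in the transition state and to 1.31 Å in the product form. O5-C6 runs from 1.22 Å through 1.24 Å at the transition state to 1.30 Å. At the saddle point the angle P2-Au3-C8 is 177°, in the product form 178°. Over at the sulfonyl end, the contact H1···O4 is 2.0 Å in the reactant form, 1.9 Å at the saddle and 1.8 Å in the product form.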